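The forecaster saw the drawn structures, the bonds that change, the level and the medium. It saw no number from the calculation. The step as drawn: `[C@H]1(C[C@@H]2C(C)([C@@H](C2)[C@H]1C)C)NCc1scc[c:5]1[CH:6]=[CH2:2].F[C:9](F)F>>F[C:9](F)([CH2:2][CH:6][c:5]1c(CN[C@@H]2C[C@@H]3C([C@H]([C@H]2C)C3)(C)C)scc1)F`

The change drawn is an attack of a carbon radical at the unsubstituted end of a vinyl arene.

Reading the labels: C9 is the carbon of the trifluoromethyl radical, C2 is the methylene end of the vinyl group, and C6 is the vinyl carbon on C5 of the thiophene ring. The same ring carries a methylene group linked to the nitrogen of the bicyclic amine. C2-C9 forms, C2-C6 turns into a single bond, and the product is drawn with its unpaired electron on C6.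

The forecaster reasoned that the fluorines made the radical strongly electrophilic. It reasoned that the thiophene ring would raise the highest filled orbital of the vinyl unit. That should suit the low-lying singly occupied orbital of the radical, and polar stabilisation should lower the barrier. It thought the radical's carbon was pyramidal and would need little reorganisation. The forecaster expected a strongly exothermic step because a strong bond to the trifluoromethyl carbon would be gained and a stabilised radical would result. The transition state should therefore be early, with the forming bond still long. The forecaster argued that the weak attraction between the two partners would be partly lost on the climb, and it reasoned that this would add slightly to the barrier.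

Now the calculation. The neural network potential OrbMol v2 gave the geometries and energies. One convention for all that comes next: gas-phase electronic energy is meant, counted from the complex of both partners.

How high is the step? The calculation finds a barrier of 1.4 kcal/mol. The blind guess of 3.0 kcal/mol for the barrier lay 1.6 kcal/mol too high. The whole step comes to a -45.7 kcal/mol reaction energy, from one end of the path to the other. Just one starting conformer and arrangement of the partners was followed.

Next, the geometry around C6. The optimised structures show C2-C6 at 1.33 Å in the path's first minimum and C6-C5 measuring 1.47 Å at the path's reactant end. Next to those stand C2-C6 measuring 1.34 Å in the transition structure and C6-C5 measuring 1.46 Å at the transition state. The third picture has a C2-C6 distance of 1.49 Å at the path's end and C6-C5 measuring 1.40 Å at the end of the path.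

The new bond remains. Its two figures are C2-C9 measuring 1.51 Å at the path's end and C2-C9 measuring 2.60 Å at the transition state. The guess of 2.40 Å for C2-C9 ended up 0.20 Å too short. The potential mimics ωB97M-V/def2-TZVPD.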